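Which bonds change when this amine oxide reacts, and how far does its barrier depend on the kind of calculation?

Start with the drawing: `C[N@@+:3](c1cccnc1)([CH2:4][C:6]#[CH:1])[O-:7]>>C[N:3](c1cccnc1)[O:7][CH:1]=[C:6]=[CH2:4]`. The nitrogen N3 bears a methyl group, a pyridine ring, the oxygen O7 and the methylene carbon C4. N3 carries a formal positive charge and O7 a formal negative charge. Next to C4 stands C6, joined by a triple bond to the terminal carbon C1, which bears one hydrogen.

The step drawn here, read from left to right, is a [2,3] shift of propargylamine N-oxides to O-allenyl hydroxylamines.

The two atoms that become bonded are O7 and C1, at the far end of the chain from N3. C1-O7 forms and C4-N3 breaks. C1-C6 drops to a double bond, and C6-C4 rises to a double bond. The product has a new allene running through C1, C6 and C4, with C4 as its methylene end. C1 now bears O7 and its hydrogen, while N3 is neutral and three-coordinate, and O7 is neutral too, a bridge between N3 and C1.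

Gas phase, electronic energies, barriers from the reactant at its lowest located minimum; the geometries come from B3LYP-D3(BJ)/def2-SVP.

The barrier of this step: 24.0 kcal/mol at M06-2X/def2-TZVP; 22.7 kcal/mol at ωB97M-V/def2-TZVP; the move, -1.3 kcal/mol.

Computed alike, 36 steps of its class show a median move of -2.0 kcal/mol; eight of ten are found in the span from -2.7 kcal/mol to -1.0 kcal/mol: this step lies inside that span.

The class's median added to the barrier at M06-2X/def2-TZVP estimates the barrier at ωB97M-V/def2-TZVP for a next step computed alike, 1.0 kcal/mol being the allowance: no fewer than eight of ten counted steps lay within the allowance.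

Taken as it is, this step's barrier at M06-2X/def2-TZVP misses the one at ωB97M-V/def2-TZVP by 1.3 kcal/mol; the sum with the median is 22.0 kcal/mol, 0.7 kcal/mol the distance left: within the allowance.

This step is one of the 36 steps counted.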